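How far along its path does the saddle point of this step lie, and where does that place the step among the others of its class?

Read off the drawing `N#C[C@H:3]1[C:8](=O)[CH:6]=[C:4]1Oc1ccccc1>>N#C/[CH:3]=[C:4](\Oc1ccccc1)[CH:6]=[C:8]=O`, the reacting atoms carry the following groups. C3 bears the cyano group and one hydrogen. C4 bears the phenoxy group, attached through its oxygen. C6 bears one hydrogen. C8 is a carbonyl carbon and bears its oxygen. The reactant holds a four-membered ring of carbon atoms, with one carbon-carbon double bond and one carbonyl group in that ring. Around this ring, C3 is bonded to C8 and to C4, and C6 is bonded to C8 and to C4. The cyano group therefore sits on a carbon next to the carbonyl carbon, and the phenoxy group sits on the alkene carbon that has no bond to C8. C3 is the one stereocentre drawn in the reactant. The product is an open chain running C3, C4, C6, C8 and on to the carbonyl oxygen, with the cyano group at one end and the ketene unit at the other.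

As drawn, from left to right, this step is an electrocyclic ring opening of a cyclobutenone to a vinylketene.

One bond breaks in this step: C8-C3, the ring bond between the carbonyl carbon and the carbon that bears the cyano group. No new bond forms between atoms that were apart in the reactant. The three other changes are changes of order along bonds already present. C8-C6 rises to a double bond, and C8 then holds double bonds to both C6 and its oxygen. C4-C3 rises to a double bond, which is drawn with a defined configuration in the product, and the stereocentre at C3 is gone. C6-C4 drops to a single bond, and it links the two double-bonded parts of the chain. C3 goes from four neighbours to three, and C8 from three neighbours to two, while C4 and C6 keep three each. Every group stays on its carbon: the cyano group on C3, the phenoxy group on C4 and the oxygen on C8.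

Counted from the minimum at the reactant end of the path, the energies are electronic, at B3LYP-D3(BJ)/def2-SVP in the gas phase; how far a bond has come is measured by the share made of its change in Wiberg bond order from end to end of the path. 14.5 kcal/mol is the barrier, -4.5 kcal/mol the reaction energy. The saddle point in numbers: C8-C3 2.15 Å (bond order 0.37). 59%: so far the breaking bond has come at the saddle point; over 632 steps of the class, computed alike, the median is 59%, and the middle eight tenths run from 56% to 63%: this step lies inside that span. Cut in two at their median reaction energy, -1.5 kcal/mol, these steps part so: the half with the lower reaction energies has its saddle points at a median of 58%, the other half at 60%: in this class the bonds have come less far at the saddle points of the steps with the lower reaction energies; this step is of the half with the lower reaction energies. Its class beside two others computed alike, in the order of their median reaction energies; each gives that median and the median of how far the bonds have come at the saddle points: a diimide reduction of an alkene, 222 steps: -71.4 kcal/mol, 21%; a rearrangement of an isocyanide to a nitrile, 195 steps: -19.3 kcal/mol, 61%; this step's class, 632 steps: -1.5 kcal/mol, 59%.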